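The forecaster pictured a single chain with a diene at one end and a carbon-carbon double bond at the other. Here is the step with its atoms labelled: `FC(F)(F)/[CH:7]=[CH:3]/CCC/[CH:5]=[C:8](\Cl)[CH:4]=[CH2:2]>>FC(F)(F)[C@@H:7]1[CH2:2][CH:4]=[C:8](Cl)[C@@H:5]2CCC[C@H:3]21`. The step drawn here, read from left to right, is an intramolecular Diels-Alder reaction.

Reading the drawing atom by atom, the diene runs from C2 through C4 and C8 to C5, and the chlorine stands on C8. The other double bond lies between C3 and C7, and the trifluoromethyl group stands on C7. Three methylene groups link C3 to C5. Two bonds form, C2-C7 and C5-C3. C7-C3, C2-C4 and C8-C5 each drop to a single bond, and C4-C8 rises to a double bond. The product is a five-membered ring fused to a six-membered ring, with the chlorine on the one double bond that remains. The path taken up here has a trans ring fusion at its saddle point.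

The forecaster reasoned that the two new bonds would be clearly unequal at the transition state. The trifluoromethyl group should draw electron density out of the C7-C3 double bond. The reactive orbital should then gather on C3, the carbon remote from that group. The chlorine on C8 should enrich the diene a little. The tether should hold C3 and C5 close to one another in any reactive shape of the chain. The forecaster concluded that C5-C3 would be the more advanced bond. The forecaster argued that C2-C7 would lag behind and stay long because it would join the end of the diene to the carbon carrying the trifluoromethyl group.

On the barrier, the forecaster assumed the cost of a concerted cycloaddition between an electron-poor double bond and a simple diene as the base. The flexible chain would have to pay extra to fold from its extended lowest minimum into the compact trans arrangement. Closing a trans junction between the two rings through a tether of three carbons should add a further price. The forecaster concluded that the barrier would carry both of these costs on top of the base. The forecaster judged that the transition state would be central, midway between reactant and product, because the forming bonds would still be long and the double bonds only partly disrupted.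

Now the saddle point itself, starting at the end that carries the trifluoromethyl group. The optimised structure has a C2-C7 distance of 2.31 Å at the transition state. The forecast of 2.45 Å for C2-C7 turned out 0.14 Å too long, which counts as a hit.

At the tether end of the diene, the computed geometry shows a C5-C3 distance of 2.20 Å. The forecast of 2.15 Å for C5-C3 turned out 0.05 Å too short, which counts as a hit.

Set side by side, C2-C7 at the transition state, 2.31 Å, is longer than C5-C3, 2.20 Å. In the finished rings the same pair comes to a C2-C7 distance of 1.54 Å at the product end of the path and a C5-C3 distance of 1.53 Å.

The energy of the step comes next. What follows is electronic energy at ωB97M-V/def2-TZVP on geometries from B3LYP-D3(BJ)/def2-SVP in the gas phase, with each barrier counted from the reactant at its lowest located minimum, wherever nothing else is named. For this ring closure, the calculation gives a 26.5 kcal/mol barrier in electronic energy above the reactant at its lowest located minimum at ωB97M-V/def2-TZVP//B3LYP-D3(BJ)/def2-SVP in the gas phase. The blind forecast of 27.0 kcal/mol for the barrier in electronic energy above the reactant at its lowest located minimum at ωB97M-V/def2-TZVP//B3LYP-D3(BJ)/def2-SVP in the gas phase turned out 0.5 kcal/mol too high, which counts as a hit.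

For the step from open chain to finished rings, the computed figure is a reaction energy that comes to -38.5 kcal/mol in electronic energy between the reactant and the product, each at its lowest located minimum at ωB97M-V/def2-TZVP//B3LYP-D3(BJ)/def2-SVP in the gas phase.

That leaves the question of where on the path the saddle point stands. Charges are IAO charges and bond orders are Wiberg bond orders in the IAO basis, at B3LYP-D3(BJ)/def2-SVP. The bond order of C2-C7 at the transition state, 0.33, and that of C5-C3, 0.36, are about the same. C2-C7 has covered 33% of the way to its product bond order at the transition state, and C5-C3 has covered 36% of the way to its product bond order.

Within the old diene, the saddle point has a bond order of 1.34 for C4-C8, a bond order of 1.54 for C2-C4 and a bond order of 1.45 for C8-C5. Between the two carbons of the other double bond stands a bond order of 1.48 for C7-C3.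

The path has a single stage. The two forming bonds have made 35% of their change in bond order on average at the transition state. The blind forecast that the transition state would be central does not hold: this is an early transition state.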